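The one bond that has to be made in `Cc1cc(-c2ccco2)c[n:5][c:8]1[N:4]=[N+:3]=[N-:6]>>Cc1cc(-c2ccco2)c[n:5]2[c:8]1[n:4][n:3][n:6]2` is N5-N6, between the ring nitrogen N5 and the terminal azide nitrogen N6, and the drawing shows no bond that has to break. N5 belongs to the six-membered ring. Its neighbour C8 carries the azide chain through N4, so the chain end N6 can reach back to N5 and close a new five-membered ring. That ring holds one carbon and four nitrogens. C8-N4 gains double-bond character in the drawn product. The formal charges of the azide group are gone from the drawn product. The methyl group and the furan ring stand on other carbons of the six-membered ring and take part in none of these bond changes. As drawn, from left to right, this step is an azide-tetrazole ring closure.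

How high is the saddle point between the open azide and the closed ring, and on which side of zero does the reaction energy lie? How far do these two numbers differ from one level of theory to another?

The saddle point and the minima on both sides were optimised at B3LYP-D3(BJ)/def2-SVP, and each further level below is a single point on those structures. For the numbers that follow, the level is B3LYP-D3(BJ)/def2-SVP in the gas phase, the energies are given in electronic energy and a barrier is counted from the reactant at its lowest located minimum, unless something else is named. The closure of N5-N6 has a barrier that comes to 20.0 kcal/mol in electronic energy above the reactant at its lowest located minimum at B3LYP-D3(BJ)/def2-SVP in the gas phase. The step as drawn has a reaction energy that comes to 0.5 kcal/mol in electronic energy between the reactant and the product, each at its lowest located minimum at B3LYP-D3(BJ)/def2-SVP in the gas phase.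

The first single point keeps the basis set of the optimisation. The saddle point then has a barrier that comes to 20.6 kcal/mol in electronic energy above the reactant at its lowest located minimum at B3LYP/def2-SVP//B3LYP-D3(BJ)/def2-SVP in the gas phase. The same step has a reaction energy that comes to 1.1 kcal/mol in electronic energy between the reactant and the product, each at its lowest located minimum at B3LYP/def2-SVP//B3LYP-D3(BJ)/def2-SVP in the gas phase. With B3LYP-D3(BJ)/def2-SVP as the reference, B3LYP/def2-SVP//B3LYP-D3(BJ)/def2-SVP moves the barrier, counted from the reactant at its lowest located minimum, by no more than 0.6 kcal/mol, in electronic energy in the gas phase: the two values count as about the same.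

The next pair of levels shares one functional and differs in basis set. The pair opens with a barrier that comes to 20.8 kcal/mol in electronic energy above the reactant at its lowest located minimum at M06-2X/6-31G(d)//B3LYP-D3(BJ)/def2-SVP in the gas phase. Beside it stands a reaction energy that comes to -5.8 kcal/mol in electronic energy between the reactant and the product, each at its lowest located minimum at M06-2X/6-31G(d)//B3LYP-D3(BJ)/def2-SVP in the gas phase. With B3LYP-D3(BJ)/def2-SVP as the reference, M06-2X/6-31G(d)//B3LYP-D3(BJ)/def2-SVP moves the barrier, counted from the reactant at its lowest located minimum, by no more than 0.8 kcal/mol, in electronic energy in the gas phase: the two values count as about the same. The second member of the pair gives a barrier that comes to 22.0 kcal/mol in electronic energy above the reactant at its lowest located minimum at M06-2X/6-311+G(d,p)//B3LYP-D3(BJ)/def2-SVP in the gas phase. For the ring closure as a whole it gives a reaction energy that comes to -3.5 kcal/mol in electronic energy between the reactant and the product, each at its lowest located minimum at M06-2X/6-311+G(d,p)//B3LYP-D3(BJ)/def2-SVP in the gas phase. With B3LYP-D3(BJ)/def2-SVP as the reference, M06-2X/6-311+G(d,p)//B3LYP-D3(BJ)/def2-SVP gives a barrier, counted from the reactant at its lowest located minimum, that is 2.0 kcal/mol higher, in electronic energy in the gas phase.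

Two further levels remain, each with a functional and a basis set of its own. One of them gives a barrier that comes to 20.4 kcal/mol in electronic energy above the reactant at its lowest located minimum at ωB97X-D/6-311+G(d,p)//B3LYP-D3(BJ)/def2-SVP in the gas phase. The step there has a reaction energy that comes to -4.5 kcal/mol in electronic energy between the reactant and the product, each at its lowest located minimum at ωB97X-D/6-311+G(d,p)//B3LYP-D3(BJ)/def2-SVP in the gas phase. With B3LYP-D3(BJ)/def2-SVP as the reference, ωB97X-D/6-311+G(d,p)//B3LYP-D3(BJ)/def2-SVP moves the barrier, counted from the reactant at its lowest located minimum, by no more than 0.4 kcal/mol, in electronic energy in the gas phase: the two values count as about the same. The last level gives a barrier that comes to 19.5 kcal/mol in electronic energy above the reactant at its lowest located minimum at ωB97M-V/def2-TZVP//B3LYP-D3(BJ)/def2-SVP in the gas phase. The step there has a reaction energy that comes to -5.8 kcal/mol in electronic energy between the reactant and the product, each at its lowest located minimum at ωB97M-V/def2-TZVP//B3LYP-D3(BJ)/def2-SVP in the gas phase. With B3LYP-D3(BJ)/def2-SVP as the reference, ωB97M-V/def2-TZVP//B3LYP-D3(BJ)/def2-SVP moves the barrier, counted from the reactant at its lowest located minimum, by no more than 0.5 kcal/mol, in electronic energy in the gas phase: the two values count as about the same.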